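The bonds to be made can be read off the drawn reaction, `Fc1ccccc1[C:8]#[N+:5][S-:9].Cl[C:6]#[CH:3]>>Fc1ccccc1-[c:8]1[n:5][s:9][cH:3][c:6]1Cl`: C8-C6 and S9-C3 form. The two triple bonds of the left side, C8-N5 and C6-C3, stand in a ring on the right. The chlorine stays on C6 and the fluorinated benzene ring on C8, while C3 keeps its hydrogen. The product carries a five-membered ring. The step drawn here, read from left to right, is a 1,3-dipolar cycloaddition of a nitrile sulfide to an alkyne.

How high is the saddle point between these two ends? From which zero is that height counted, and what becomes of it when the same geometries meet another level of theory?

The convention comes into play here: the level is ωB97M-V/def2-TZVP//B3LYP-D3(BJ)/def2-SVP in the gas phase and the energies are given in electronic energy, unless something else is named; a barrier is counted from the separated molecules. For this step the calculation finds a barrier in electronic energy above the separated molecules at ωB97M-V/def2-TZVP//B3LYP-D3(BJ)/def2-SVP in the gas phase that comes to 11.7 kcal/mol.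

That count starts from two molecules apart. The partners can also settle into a complex at the reactant end of the path, and this minimum is a starting point of its own. Measured from it, the step has a barrier in electronic energy above the complex of the two partners at ωB97M-V/def2-TZVP//B3LYP-D3(BJ)/def2-SVP in the gas phase that comes to 17.2 kcal/mol.

How far apart do the two zeros lie where the geometries were optimised? Counted from the complex of the two partners the barrier in electronic energy at B3LYP-D3(BJ)/def2-SVP in the gas phase is 6.9 kcal/mol higher than counted from the separated molecules. The depth of the complex is no sharp number here: in a double-zeta basis close partners borrow each other's basis functions, and that lowers both the complex and the transition state by a few kcal/mol against the separated molecules.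

What height does each level of theory give for one and the same saddle point? With the saddle point and the minima on both sides kept as optimised at B3LYP-D3(BJ)/def2-SVP, the barrier in electronic energy above the separated molecules in the gas phase comes to 8.2 kcal/mol at B3LYP-D3(BJ)/def2-SVP, 10.5 kcal/mol at B3LYP-D3(BJ)/def2-TZVP, 12.5 kcal/mol at M06-2X/6-31G(d), 12.0 kcal/mol at ωB97X-D/def2-SVP and 11.7 kcal/mol at ωB97M-V/def2-TZVP.

Each shift can also be stated against the level of the geometries. One of them concerns the basis set alone: going from B3LYP-D3(BJ)/def2-SVP to B3LYP-D3(BJ)/def2-TZVP//B3LYP-D3(BJ)/def2-SVP, in electronic energy in the gas phase, raises the barrier, counted from the separated molecules, by 2.3 kcal/mol. Another functional with another basis set brings a second: going from B3LYP-D3(BJ)/def2-SVP to M06-2X/6-31G(d)//B3LYP-D3(BJ)/def2-SVP, in electronic energy in the gas phase, raises the barrier, counted from the separated molecules, by 4.3 kcal/mol. The third has the same basis set and another functional: going from B3LYP-D3(BJ)/def2-SVP to ωB97X-D/def2-SVP//B3LYP-D3(BJ)/def2-SVP, in electronic energy in the gas phase, raises the barrier, counted from the separated molecules, by 3.8 kcal/mol.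

Where does the step lead once the ring is closed? The step has a reaction energy in electronic energy between the minima at the two ends of the path at B3LYP-D3(BJ)/def2-SVP in the gas phase that comes to -76.3 kcal/mol. The path has a reaction energy in electronic energy between the minima at the two ends of the path at ωB97M-V/def2-TZVP//B3LYP-D3(BJ)/def2-SVP in the gas phase that comes to -85.8 kcal/mol.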